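`Clc1cccc([C:6]2(c3cccc(Cl)c3)[N:2]=[N:7][CH2:4][S:9]2)c1`

A: Start with what sits on the ring. C6 carries two meta-chlorophenyl groups and is bonded to N2 and S9. C4 is a methylene between N7 and S9, and N2 and N7 are joined by a double bond.

B: And the step as drawn?

A: The step runs `Clc1cccc([C:6]2(c3cccc(Cl)c3)[N:2]=[N:7][CH2:4][S:9]2)c1>>Clc1cccc([C-:6](c2cccc(Cl)c2)[S+:9]=[CH2:4])c1.[N:2]#[N:7]`. C4-N7 and N2-C6 break, the five-membered ring opens, and N2 and N7 leave as dinitrogen. S9 stays bonded to C4 and C6.

A: As drawn, from left to right, this step is a loss of dinitrogen from a 2,5-dihydro-1,3,4-thiadiazole to a reactive thiocarbonyl ylide, which goes on to a thiirane in the Barton-Kellogg olefination.

B: What did the forecaster make of the structures alone?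

A: The forecaster reasoned that the two breaking bonds would behave differently. It expected N2-C6 to change before C4-N7. It argued that loss of N2-C6 would put negative charge on a carbon that two aryl rings could delocalize. It pictured the lone pair of S9 feeding into C4 as C4-N7 lengthened.

B: And the height of the climb?

A: The forecaster judged that the ring should lose dinitrogen on heating under conditions short of forcing. It reasoned that its figure for the barrier should rest on that.

B: Where would the saddle sit, and how many stages would there be?

A: The forecaster thought that the nitrogen-nitrogen bond would gain so much as the ring opened that the transition state should not be late. It expected the second bond to go in the same motion as the first, and it concluded that the transition state should be central. The forecaster assumed no intermediate and no hidden second event, so it expected a path in one stage.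

B: Then on to the calculation.

A: The level is B3LYP-D3(BJ)/def2-SVP in the gas phase and the energies are given in electronic energy, unless something else is named; a barrier is counted from the minimum at the reactant end of the path. The bond orders are of Wiberg's kind, in the IAO basis.

B: Where do C4-N7 and N2-C6 stand on the way up?

A: At C4-N7 and N2-C6, 25% into the stretch of the path in which the bonds change, the electronic energy at B3LYP-D3(BJ)/def2-SVP in the gas phase stands at 11.9 kcal/mol above the minimum at the reactant end of the path; C4-N7 is 1.50 Å long (bond order 0.95), N2-C6 is 1.98 Å long (0.61).

B: Where does the transition state lie?

A: The transition state lies at 49% of the stretch of the path in which the bonds change. The blind forecast that the transition state would be central holds: the two breaking bonds have made 55% of their change in bond order at the transition state, on average: by that measure (under 40% early, over 60% late) it is central; where it lies on the way, in per cent of the stretch, is another measure.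

B: How high is it?

A: The calculation reaches a barrier in electronic energy above the minimum at the reactant end of the path at ωB97M-V/def2-TZVP//B3LYP-D3(BJ)/def2-SVP in the gas phase that comes to 24.8 kcal/mol. Next to it stands a barrier in electronic energy above the minimum at the reactant end of the path at B3LYP-D3(BJ)/def2-SVP in the gas phase that comes to 19.5 kcal/mol. The blind forecast of 27.0 kcal/mol for the barrier in electronic energy above the minimum at the reactant end of the path at B3LYP-D3(BJ)/def2-SVP in the gas phase came out 7.5 kcal/mol too high.

B: Do N2-C6 and C4-N7 change together, or one after the other?

A: The blind forecast that N2-C6 would change before C4-N7 along the path has the numbers leaning in its favour: they put N2-C6 ahead, though not by enough on every measure for a firm call. N2-C6 is half changed at 38% of the stretch of the path in which the bonds change; C4-N7 is half changed at 51% of that stretch.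

B: And the shape of the path?

A: The blind forecast that the path would run in one stage holds: the path runs in one stage.

B: Past the saddle, how much is left of C4-N7 and N2-C6?

A: At the same two bonds, 96% into the stretch of the path in which the bonds change, the electronic energy at B3LYP-D3(BJ)/def2-SVP in the gas phase stands at 4.3 kcal/mol above the minimum at the reactant end of the path; C4-N7 is 2.61 Å long (bond order 0.07), N2-C6 is 2.60 Å long (0.06). The point at 96% of that stretch is not the path's end: its energy stands 5.4 kcal/mol above the minimum at the product end of the path. The step comes out at a -1.1 kcal/mol reaction energy in electronic energy between the minima at the two ends of the path at B3LYP-D3(BJ)/def2-SVP in the gas phase.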